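`COC(=O)[C:1]1=[C:6](c2ccc(F)cc2)[O:10][C:3](=[O:8])[C:2]1=[O:5]`

Read off the drawing, the groups at the reacting atoms are a methyl ester group on C1 and a para-fluorophenyl group on C6, in `COC(=O)[C:1]1=[C:6](c2ccc(F)cc2)[O:10][C:3](=[O:8])[C:2]1=[O:5]>>COC(=O)[C:1]([C:6](c1ccc(F)cc1)=[O:10])=[C:2]=[O:5].[C-:3]#[O+:8]`.

The step drawn here, read from left to right, is a loss of carbon monoxide from a furan-2,3-dione to an alpha-oxoketene.

What does the ring consist of? It has five members: C1, C6, O10, C3 and C2. C1 and C6 share a carbon-carbon double bond, O10 is the ring oxygen, and C2 and C3 are neighbouring carbonyl carbons, with O5 double-bonded to C2 and O8 double-bonded to C3.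

Which bonds break? Two do, O10-C3 and C3-C2, and both belong to C3. With them gone the ring is open, and C3 departs with O8 as a separate molecule.

What becomes of the open chain, which runs O10, C6, C1, C2, O5? O10-C6 rises to a double bond, and C6 is now a ketone carbon bearing the para-fluorophenyl group. C1-C6 drops to a single bond. C2-C1 rises to a double bond, and C2 is the central carbon of the ketene, with O5 at its end. C1 has the ester carbon, C6 and C2 as its three neighbours and carries no hydrogen.

What is the small product? It consists of C3 and O8 alone. C3-O8 is drawn as a triple bond, with a formal negative charge on C3 and a formal positive charge on O8.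

Nothing was optimised in a solvent model: the gas-phase geometries are kept, and the energy in such a model is computed on them as they are; barriers are heights above the reactant at its lowest located minimum; the level is B3LYP-D3(BJ)/def2-SVP throughout, and the kind of energy is electronic.

In the gas phase this step's barrier is 31.4 kcal/mol; in a conductor-like polarizable continuum model of acetonitrile it is 33.1 kcal/mol, and the shift is +1.7 kcal/mol.

Across the 368 steps counted in this class, the shift of the barrier has +3.1 kcal/mol as its median and +1.8 kcal/mol to +3.7 kcal/mol as the span of eight in ten; this step belongs to those counted and lies below that span.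

Where a further step of this class comes in, its barrier in the gas phase plus 3.1 kcal/mol stands for the one in the conductor-like model of acetonitrile, plus or minus 1.3 kcal/mol, the span's greatest distance from the median; what the margin covers is the shift's spread among the counted steps, not a model's error.

With this step's own numbers the rule reads 31.4 kcal/mol plus 3.1 kcal/mol, or 34.5 kcal/mol; the barrier computed in the conductor-like model of acetonitrile is 33.1 kcal/mol, a distance of 1.4 kcal/mol, outside the margin; had nothing been added, 1.7 kcal/mol would lie between the two.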